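`C[C@@:2]1(c2ccc([N+](=O)[O-])cc2)[CH:1]=[CH:9][CH2:6][S:3]1(=O)=O`

The reactant is a five-membered cyclic sulfone. Its sulfur atom, S3, carries two oxygens and is bonded to two ring carbons, C2 and C6. C2 is a quaternary stereocentre: it bears a methyl group and a para-nitrophenyl group, and it is joined to S3 and to the alkene carbon C1. C1 and C9 form the ring's double bond and carry one hydrogen each. C6 is a methylene that links C9 to S3. The Z-alkene path runs from `C[C@@:2]1(c2ccc([N+](=O)[O-])cc2)[CH:1]=[CH:9][CH2:6][S:3]1(=O)=O` and the E-alkene path from `C[C@:2]1(c2ccc([N+](=O)[O-])cc2)[CH:1]=[CH:9][CH2:6][S:3]1(=O)=O`, two drawings that are mirror images; the hand drawn is arbitrary, and either enantiomer can take either path. Each path loses sulfur dioxide, `O=[S:3]=O`. C2-S3 and C6-S3 break. C2-C1 and C9-C6 each rise to a double bond, and C1-C9 drops to a single bond. The four carbons C2, C1, C9 and C6 stay linked as a chain and become a diene. The fork lies in the geometry at the new double bond: one path ends at the Z-alkene `C=C/C=C(/C)c1ccc([N+](=O)[O-])cc1`, the other at the E-alkene `C=C/C=C(\C)c1ccc([N+](=O)[O-])cc1`.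

From the structures one would expect the paths to differ in which group on C2 swings inward as the ring collapses. The forecaster reasoned that the E-alkene path would send the nitrophenyl ring outward and the methyl group inward. On the Z-alkene path the flat ring would be forced inward against the inside hydrogen on C6, and it would have to twist out of the plane of the forming diene. The forecaster argued that the outside position would keep the ring coplanar with the diene and that the nitro group would make this overlap at C2 more valuable. The small methyl group should tolerate the inside position. The forecaster expected that the E-alkene path would have the lower barrier.

What follows is electronic energy at ωB97M-V/def2-TZVP on geometries from B3LYP-D3(BJ)/def2-SVP in the gas phase wherever nothing else is named, with each barrier counted from the reactant at its lowest located minimum. The blind forecast that the E-alkene path would have the lower barrier does not hold: the barrier in electronic energy above the reactant at its lowest located minimum at ωB97M-V/def2-TZVP//B3LYP-D3(BJ)/def2-SVP in the gas phase on the Z-alkene path, 32.4 kcal/mol, and that on the E-alkene path, 32.6 kcal/mol, are about the same.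

The two bonds to S3 are the next thing to look at. C2-S3 at the Z-alkene transition state, 2.47 Å, is longer than C6-S3, 2.26 Å. Turning to the E-alkene path, C2-S3 at the E-alkene transition state, 2.44 Å, is longer than C6-S3, 2.29 Å.

Set side by side, the barrier in electronic energy above the reactant at its lowest located minimum at ωB97M-V/def2-TZVP//B3LYP-D3(BJ)/def2-SVP in the gas phase of the E-alkene path and that of the Z-alkene path lie 0.2 kcal/mol apart, which counts as about the same. The Z-alkene path and the E-alkene path lie too close to name a winner.

Position on the path and charges come next, and for these charges are IAO charges and bond orders are Wiberg bond orders in the IAO basis, at B3LYP-D3(BJ)/def2-SVP. The transition state is central in both paths. For the three atoms of the two breaking bonds, the two paths are about the same in the charge on C2, the charge on C6 and the charge on S3, all at the transition state.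

On the product side stand the diene and sulfur dioxide, and the reaction energy in electronic energy between the separate, relaxed molecules of the two sides at ωB97M-V/def2-TZVP//B3LYP-D3(BJ)/def2-SVP in the gas phase on the Z-alkene path, 13.6 kcal/mol, and that on the E-alkene path, 13.6 kcal/mol, are about the same. One further pair of barriers remains: the barrier in electronic energy above the reactant at its lowest located minimum at B3LYP-D3(BJ)/def2-SVP in the gas phase on the Z-alkene path, 18.4 kcal/mol, and that on the E-alkene path, 18.1 kcal/mol, are about the same.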